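What can be trusted before anything is computed? Only the drawing. In `Fc1ccc(/[C:4]([CH:1]=[CH2:2])=[CH:9]/[CH:7]=[CH:10]\[CH3:6])cc1` the fluorophenyl group sits on C4, and C4 also carries a vinyl group built from C1 and C2. C4 is double-bonded to C9, C9 is joined to C7, C7 is double-bonded to C10, and C10 is joined to the methyl carbon C6, which holds H6. H6 is the atom that moves, and the drawing offers two places to receive it: C2, the methylene end of the vinyl group, and C4, the carbon that bears the ring.

The one-seven hydrogen shift to EZ-alkenes path, `Fc1ccc(/[C:4]([CH:1]=[CH2:2])=[CH:9]/[CH:7]=[CH:10]\[CH3:6])cc1>>Fc1ccc([C:4](=[CH:1]/[CH3:2])/[CH:9]=[CH:7]\[CH:10]=[CH2:6])cc1`, carries H6 to C2. H6-C6 breaks and H6-C2 forms. C6-C10 rises to a double bond, C7-C9 rises to a double bond and C4-C1 rises to a double bond, while C10-C7 drops to a single bond, C9-C4 drops to a single bond and C1-C2 drops to a single bond.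

The one-five hydrogen shift to Z-alkene path, `C=C/[C:4](c1ccc(F)cc1)=[CH:9]\[CH:7]=[CH:10]/[CH3:6]>>C=C[C@@H:4](c1ccc(F)cc1)/[CH:9]=[CH:7]\[CH:10]=[CH2:6]`, carries H6 to C4. H6-C6 breaks and H6-C4 forms. C6-C10 rises to a double bond and C7-C9 rises to a double bond, while C10-C7 drops to a single bond and C9-C4 drops to a single bond. The vinyl group stays as drawn.

The drawing stops there, and several things remain to be established. How far has each new bond come at its transition state? Does the departing bond keep pace with it? How high is each barrier, and how wide is the gap between them?

Progress needs a yardstick, and here the bond orders are of Wiberg's kind, in the IAO basis, at B3LYP-D3(BJ)/def2-SVP. Take the new bond at C2: in the calculation, H6-C2 has made 49% of its change in bond order at the transition state of the one-seven hydrogen shift to EZ-alkenes path. Has the departing bond kept pace with it? At the transition state of the one-seven hydrogen shift to EZ-alkenes path, H6-C6 and H6-C2 are about equally far along. At C4, H6-C4 has made 48% of its change in bond order at the transition state of the one-five hydrogen shift to Z-alkene path. Where does each saddle point lie between its two sides? The transition state is central in both paths.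

Heights are the next thing to pin down, and a convention has to stand beside them: unless something else is named, an energy here is an electronic energy at ωB97M-V/def2-TZVP on geometries from B3LYP-D3(BJ)/def2-SVP in the gas phase, and a barrier is counted from the reactant at its lowest located minimum. With that settled, from the one-seven hydrogen shift to EZ-alkenes path to the one-five hydrogen shift to Z-alkene path the barrier in electronic energy above the reactant at its lowest located minimum at ωB97M-V/def2-TZVP//B3LYP-D3(BJ)/def2-SVP in the gas phase goes up by 14.6 kcal/mol, from 27.8 kcal/mol to 42.4 kcal/mol. On these figures, the one-seven hydrogen shift to EZ-alkenes path is favoured over the one-five hydrogen shift to Z-alkene path, of the paths computed.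

Can the bonds at the two saddle points tell them apart? The two paths are about the same in the mean share of their change in bond order that the two forming and breaking bonds have made, the share of its change in bond order that H6-C6 has made and the synchronicity, all at the transition state. What differs is the reach of the change on the drawing. The shift to C2 carries the bond changes through C4-C1 and C1-C2, and the shift to C4 leaves the vinyl group as drawn.

Do the two sides of each reaction differ as well? The reaction energy in electronic energy between the separate, relaxed molecules of the two sides at ωB97M-V/def2-TZVP//B3LYP-D3(BJ)/def2-SVP in the gas phase on the one-seven hydrogen shift to EZ-alkenes path, 1.0 kcal/mol, is lower than that on the one-five hydrogen shift to Z-alkene path, 7.2 kcal/mol. How far does the gap hang on the method? A second pair of barriers is on hand: the barrier in electronic energy above the reactant at its lowest located minimum at B3LYP-D3(BJ)/def2-SVP in the gas phase on the one-seven hydrogen shift to EZ-alkenes path, 21.8 kcal/mol, is lower than that on the one-five hydrogen shift to Z-alkene path, 40.8 kcal/mol.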